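Two groups are joined through one methylene carbon in this molecule, a methyl ketone and an amidine, and the reaction as drawn is `[H]/N=[C:5](\C[C:9](C)=[O:1])[NH:4]C>>[H]/N=[C:5]1\C[C:9](C)([NH:4]C)[O:1]1`. Sorted by what happens to the bonds, this step stands with steps that start from one molecule, from two public data sets, recomputed at one level, in which likewise a carbon-nitrogen bond forms, a carbon-oxygen bond forms, a carbon-nitrogen bond breaks and a carbon-oxygen double bond becomes a single bond. Membership goes by the changing bonds and by which of them share an atom, not by what else the molecule bears; the largest member has 9 non-hydrogen atoms. The ketone carbon C9 bears that methylene carbon, a methyl group and a double bond to O1. The amidine carbon C5 bears the same methylene carbon, a double bond to an imine nitrogen with one hydrogen, and N4, which carries a methyl group and one hydrogen of its own. The whole change lies among four labelled atoms of the one molecule: N4, C5, C9 and O1. The N4-C5 bond breaks, the N4-C9 bond forms, the C5-O1 bond forms, and C9-O1 drops to a single bond. At the saddle point, N4, C9, O1 and C5 form a ring of four atoms. New in the product is a ring of four atoms made up of C5, the methylene carbon, C9 and O1. C9 now bears O1, N4, the methyl group and the methylene carbon, and N4 is a methylamino group on it. B3LYP-D3(BJ)/def2-SVP, gas phase, for energies, geometries and harmonic frequencies alike; in this class one molecule passes through the saddle point, and both barriers count from the minimum at the reactant end of the path. The zero-point energy is the vibrational energy left at absolute zero; the saddle point's share less the starting point's is added to the electronic barrier. This step's barrier: 77.2 kcal/mol in electronic energy, 75.5 kcal/mol with zero-point energy; the correction is -1.7 kcal/mol. -1.8 kcal/mol is the median correction over 104 of the class's steps, and -3.2 kcal/mol to -0.8 kcal/mol holds four in five of them; the step told here lies inside that range. The rule to carry over: electronic barrier less 1.8 kcal/mol gives the barrier with zero-point energy, within 1.4 kcal/mol for at least four in five counted steps. Here: 75.4 kcal/mol with the median correction, 75.5 kcal/mol by the calculation: 0.1 kcal/mol apart, inside the margin.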